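A: `C[C:7](=O)[OH:5].N[C:8](O)=[CH2:4]>>C[C:7](=O)[C:8](N)(O)[CH2:4][OH:5]` is the first reaction and `CC(C)[N:11]=[C:12]=O.O=[CH2:2]>>CC(C)[NH:11][C:12](=O)[CH:2]=O` is the second reaction. How do the barriers of acetic acid adding to the amino enol and of isopropyl isocyanate adding to formaldehyde compare, in electronic energy and in free energy?

B: Take acetic acid apart for me, starting at C7.

A: C7 is the carboxyl carbon of acetic acid. It carries the methyl group, the carbonyl oxygen and the hydroxyl oxygen O5. The partner is an enol with a carbon-carbon double bond between C8 and C4. C8 bears the amino group and a hydroxyl group, and C4 is a methylene end.

B: The hydroxyl oxygen O5 ends up on the methylene carbon in the product.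

A: It does. C7-O5 breaks, O5-C4 forms, C7-C8 forms, and C8-C4 drops to a single bond. The atoms C7, O5, C4 and C8 form a ring of four atoms at the transition state. The hydrogen on O5 stays on O5: that oxygen enters as the hydroxyl group of the acid and leaves as the hydroxyl group of a primary alcohol. The acid is in effect split across the double bond, with the acetyl group ending on C8 and the hydroxyl group ending on C4.

B: The amino group and the hydroxyl group stay on C8.

A: They do. C8 now carries those two groups, the acetyl group and a hydroxymethyl group. What stands at the end that was absent at the start is a ketone with its carbonyl carbon C7 bound to C8.

B: Now N11 and C12 in the isocyanate.

A: N11 carries the isopropyl group and is double-bonded to C12, and C12 is double-bonded to its oxygen. Formaldehyde brings the carbonyl carbon C2 with two hydrogens, one of them H2.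

B: H2 moves off C2 and onto N11.

A: Yes. C2-H2 breaks, N11-H2 forms, C12-C2 forms, and N11-C12 drops to a single bond. The atoms N11, C12, C2 and H2 make up the ring of four atoms at the transition state. N11 ends as an amide nitrogen with the isopropyl group and the former H2 on it, and C12 is the amide carbonyl carbon. C2 keeps its oxygen and its other hydrogen and is bound to C12 as a formyl group.

B: Set the two drawings side by side, by the atom that changes partners.

A: Each has two bonds that form, one that breaks and one double bond that ends as a single bond, and each builds a new carbon-carbon bond. Each also passes through a ring of four atoms. In the acid the atom that changes partners is the oxygen O5, going from carbon to carbon. In formaldehyde it is H2, going from carbon to nitrogen. Now count the hydrogens at the changing bonds: one or more of the bonds that form or break in the second reaction end at a hydrogen atom, in the first reaction none does; both start from two molecules and end as one; the two are paired because their electronic barriers lie within 5.0 kcal/mol, their heavy atoms within three, they share no molecule and are not of one class.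

B: The isopropyl group stays on N11 from start to finish. The methyl group stays on C7 in the same way.

A: Each barrier is counted from the separated molecules; all stand at ωB97M-V/def2-TZVP on geometries from B3LYP-D3(BJ)/def2-SVP in the gas phase. Temperature 298.15 K; zero-point and thermal terms from a frequency calculation at B3LYP-D3(BJ)/def2-SVP. From electronic energy to free energy, the first reaction's barrier in kcal/mol reads 66.8 (electronic energy), 67.3 (zero-point energy added), 66.3 (enthalpy), 80.9 (free energy, harmonic, 1 atm), 78.9 (free energy, low modes after Grimme, 1 M). The barrier of the second reaction, kind by kind, in kcal/mol: 67.0 (electronic energy), 64.8 (with zero-point energy), 64.3 (enthalpy), 74.8 (free energy, harmonic, 1 atm), 73.4 (free energy, low modes after Grimme, 1 M). At 298.15 K a move of the standard state from 1 atm to 1 M takes 1.9 kcal/mol (RT ln 24.46) off both free-energy barriers: two molecules become one saddle point in each reaction. What is left of the last step once the standard state is set aside, -0.1 in the first reaction and +0.5 kcal/mol in the second, is the low modes' treatment after Grimme. In electronic energy the two barriers lie within 1.0 kcal/mol of each other; in free energy (low modes after Grimme, 1 M) the first reaction's is the higher by 5.5 kcal/mol. Step by step, the first reaction's barrier less the second's changes by +2.7 with zero-point energy, by -0.5 on the way to enthalpy, by +4.1 on the way to free energy and by -0.6 kcal/mol in the last step: together +5.7 kcal/mol, from -0.2 kcal/mol in electronic energy to +5.5 kcal/mol in free energy (low modes after Grimme, 1 M); a plus raises the first reaction's barrier against the second's. Of the four steps the step to free energy moves the gap most; that step leads in 42 of every 100 pairs of this kind (a hydrogen at the changing bonds in one reaction alone; both from two molecules to one) chosen as this one is, computed alike, in which one step leads at all; the step to free energy and the last step pull against each other. Going from enthalpy to free energy (harmonic, 1 atm) moves the first reaction's barrier by +14.6 and the second reaction's by +10.5 kcal/mol: the first reaction's step is the higher by 4.1 kcal/mol. Of the first reaction's step of +14.6 kcal/mol from enthalpy to free energy (harmonic, 1 atm), translation gives +10.8, rotation +5.9, the vibrations -2.1 kcal/mol. The second reaction's step from enthalpy to free energy (harmonic, 1 atm), +10.5 kcal/mol, by its parts: +10.5 from translation, +4.1 from rotation, -4.1 kcal/mol from vibrations. 2.1 kcal/mol from the motion of whole molecules (translation and rotation) and, the same way, 2.0 kcal/mol from the vibrations make up the gap between the two steps; the larger of the two differences comes from the motion of whole molecules in 82 of 100 pairs of this kind in which this step leads. In this pair, as in 67 of 100 of its kind, the lower zero-point step is that of the reaction with a hydrogen among the atoms whose bonds form or break; here every pair of the kind is counted, whichever step leads, and only the two zero-point steps are compared.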